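I look at the bonds: in `Br[c:5]1[cH:9][cH:3]o[cH:7]1.CC[CH:1]=[S:6]>>CC[C@H:1]1[C@H:7]2O[C@H:3]([CH:9]=[C:5]2Br)[S:6]1`, C7-C1 forms and C3-S6 forms. No bond breaks in the drawing. C1-S6 drops to a single bond. C7-C5 drops to a single bond, and C9-C3 does the same. C5-C9 rises to a double bond. C5 keeps its bromine and C1 keeps its ethyl group. The ring oxygen ends up as a bridge between C7 and C3. The step drawn here, read from left to right, is a hetero-Diels-Alder reaction of a diene with a thiocarbonyl compound. At the transition state the reacting atoms form a ring of six atoms, and the transition state is exo.

Now the open questions. How high is this saddle point? Which number do I call its barrier? Where does that number go when I swap one kind of energy for the next? I fix my terms now: unless something else is named, an energy here is an electronic energy at ωB97M-V/def2-TZVP on geometries from B3LYP-D3(BJ)/def2-SVP in the gas phase and a barrier is counted from the separated molecules. For this step I take a barrier of 8.4 kcal/mol at ωB97M-V/def2-TZVP//B3LYP-D3(BJ)/def2-SVP in the gas phase, in electronic energy, above the separated molecules as my starting number.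

I walk through the kinds of energy, one at a time. Zero-point energy goes in, and I write down a barrier of 9.9 kcal/mol at ωB97M-V/def2-TZVP//B3LYP-D3(BJ)/def2-SVP in the gas phase, in electronic energy with zero-point energy, above the separated molecules. The enthalpy of activation is the heat content of the saddle point minus that of the separated molecules, with the zero-point and thermal terms included. For this kind I note a barrier of 9.2 kcal/mol at ωB97M-V/def2-TZVP//B3LYP-D3(BJ)/def2-SVP in the gas phase, in enthalpy, above the separated molecules. Free energy is the next kind. With harmonic modes I write down a barrier of 23.2 kcal/mol at ωB97M-V/def2-TZVP//B3LYP-D3(BJ)/def2-SVP in the gas phase, in free energy (harmonic, 1 atm), above the separated molecules. With the low modes after Grimme I note a barrier of 23.5 kcal/mol at ωB97M-V/def2-TZVP//B3LYP-D3(BJ)/def2-SVP in the gas phase, in free energy (low modes after Grimme, 1 atm), above the separated molecules. One item remains, the standard state. Harmonic free energy then gives a barrier of 21.3 kcal/mol at ωB97M-V/def2-TZVP//B3LYP-D3(BJ)/def2-SVP in the gas phase, in free energy (harmonic, 1 M), above the separated molecules. Low modes after Grimme then give a barrier of 21.6 kcal/mol at ωB97M-V/def2-TZVP//B3LYP-D3(BJ)/def2-SVP in the gas phase, in free energy (low modes after Grimme, 1 M), above the separated molecules.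

Where does the step lead? The step shows a reaction energy of -9.3 kcal/mol at B3LYP-D3(BJ)/def2-SVP in the gas phase, in electronic energy, between the minima at the two ends of the path. The step has a reaction energy of -14.5 kcal/mol at ωB97M-V/def2-TZVP//B3LYP-D3(BJ)/def2-SVP in the gas phase, in electronic energy, between the minima at the two ends of the path.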